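To the forecaster, the first thing to look at would be the bridge of the bicyclic lactone. The step as drawn: `COC(=O)[C:6]1=[CH:7][C@H:5]2[C@H](C)[C@@H](C=O)[C@@H:1]1[O:3][C:4]2=O>>COC(=O)[C:6]1=[CH:1][C@H](C=O)[C@@H](C)[CH:5]=[CH:7]1.O=[C:4]=[O:3]`. As drawn, from left to right, this step is a retro-Diels-Alder loss of carbon dioxide from the bicyclic adduct of a 2-pyrone and an alkene.

Reading the drawing, for my own later use. The reactant holds a six-membered carbocycle with one methyl group, one formyl group and one ester group on it. C1 and C5 are the bridgeheads. O3 is bonded to C1, C4 is bonded to C5, and O3 and C4 are joined to each other, with C4 also carrying the carbonyl oxygen. The ester group is on C6, and C6 is double-bonded to C7. Two bonds break, C1-O3 and C5-C4, and that frees O3 and C4 as carbon dioxide. In the ring, C5-C7 and C6-C1 rise to double bonds, and C7-C6 drops to a single bond. O3-C4 rises to a double bond.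

The forecaster reasoned that C1-O3 was the weaker bond and that it would stretch ahead of C5-C4. It thought the margin would be small. The forecaster reasoned that C5-C4 would be the longer of the two at the transition state, since it would break later and carbon-carbon separations would run larger at comparable bond orders; the first reason is mistaken, as a bond that breaks later is less stretched at that point. The forecaster expected a central transition state, with both bonds stretched past their equilibrium lengths and still short of separation. The forecaster reasoned that a rigid bicyclic framework would need thermal activation, since the driving force would lie mainly in carbon dioxide and the new conjugation.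

Now the computed structures, bond by bond. The optimised path has C5-C4 measuring 1.53 Å at the reactant end of the path, then C5-C4 measuring 1.81 Å at the transition state. The forecast of 2.30 Å for C5-C4 was 0.49 Å too long. On the oxygen side the same two points give C1-O3 measuring 1.44 Å at the reactant end of the path, then C1-O3 measuring 2.14 Å at the transition state. The forecast of 2.10 Å for C1-O3 was 0.04 Å too short, which counts as a hit.

How far along are the two breaking bonds? The charges are IAO charges and the bond orders are of Wiberg's kind, in the IAO basis, at B3LYP-D3(BJ)/def2-SVP. The transition state carries C5-C4 with a bond order of 0.56 at the transition state and C1-O3 with a bond order of 0.29. Around the ring and the departing bridge it has C5-C7 with a bond order of 1.30, C6-C1 with a bond order of 1.38 and O3-C4 with a bond order of 1.51. C5-C4 stands at 40% of its change in bond order, and C1-O3 stands at 68% of its change in bond order. C1-O3 thus leads by a wider margin than the forecaster expected. On average the two breaking bonds stand at 54% of their change in bond order. The blind forecast that the transition state would be central holds: the saddle point is central.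

That leaves the energy. Energies are given in electronic energy at ωB97M-V/def2-TZVP//B3LYP-D3(BJ)/def2-SVP in the gas phase, unless something else is named, and a barrier is counted from the reactant at its lowest located minimum. For the whole step the calculation has a -0.4 kcal/mol reaction energy in electronic energy between the separate, relaxed molecules of the two sides at ωB97M-V/def2-TZVP//B3LYP-D3(BJ)/def2-SVP in the gas phase. How high is the climb? In the calculation, the barrier in electronic energy above the reactant at its lowest located minimum in the gas phase, always with the saddle point and the minima on both sides as optimised at B3LYP-D3(BJ)/def2-SVP, comes to 33.3 kcal/mol at B3LYP-D3(BJ)/def2-SVP, 32.4 kcal/mol at B3LYP/6-31G(d), 32.6 kcal/mol at B3LYP-D3(BJ)/6-31G(d), 38.5 kcal/mol at PBE0-D3(BJ)/def2-SVP and 39.9 kcal/mol at ωB97M-V/def2-TZVP. The blind forecast of 33.0 kcal/mol for the barrier in electronic energy above the reactant at its lowest located minimum at ωB97M-V/def2-TZVP//B3LYP-D3(BJ)/def2-SVP in the gas phase was 6.9 kcal/mol too low.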